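The bonds to make in `c1cc(C2OCCO2)c[n:8]c1.C[C:6](=[O:9])[O:4][OH:2]>>c1cc(C2OCCO2)c[n+:8]([O-:2])c1.C[C:6]([OH:9])=[O:4]` are N8-O2 and H2-O9, those to break O2-H2 and O2-O4. As drawn, from left to right, this step is an oxidation of a pyridine at nitrogen to its N-oxide by a peracid.

What stands at N8 in the pyridine? In `c1c[n:8]cc(C2OCCO2)c1`, N8 is a ring nitrogen with two ring carbons as neighbours, and it bears neither hydrogen nor formal charge. At a position meta to N8, a ring carbon carries a dioxolane ring: a five-membered ring with two oxygens, joined to the pyridine through the carbon between those oxygens.

What does the peracid bring to N8? In `C[C:6](=[O:9])[O:4][OH:2]`, a methyl group stands on C6, and C6 bears O9 by a double bond and O4 by a single bond. O4 is joined to O2, the outer oxygen of the peroxide link, and O2 carries H2.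

Which atoms take up O2 and H2? O2 passes to N8, and H2 passes to the carbonyl oxygen O9 of the same molecule. What is new in `[O-:2][n+:8]1cccc(C2OCCO2)c1` is the single bond from N8 to O2, with a formal plus charge on N8 and a formal minus charge on O2, which has N8 as its sole neighbour. In `C[C:6](=[O:4])[OH:9]`, O9 carries the former H2: C6-O9 drops to a single bond, and O4-C6 rises to a double bond.

Electronic energies in the gas phase, barriers from the separated molecules; both levels on geometries from B3LYP-D3(BJ)/def2-SVP. At B3LYP-D3(BJ)/def2-SVP this step's barrier is 11.7 kcal/mol, at ωB97M-V/def2-TZVP 22.0 kcal/mol: a move by +10.3 kcal/mol. In its class the 58 steps computed alike have a median move of +10.6 kcal/mol; between +10.1 kcal/mol and +12.0 kcal/mol fall eight of ten moves: this step lies inside that span. Take what B3LYP-D3(BJ)/def2-SVP gives for the barrier of a next step computed alike, add the class's median, and the result estimates the ωB97M-V/def2-TZVP barrier within an allowance of 1.4 kcal/mol: in eight of ten cases or more a counted step stayed within the allowance. The bare distance between this step's two barriers is 10.3 kcal/mol; adding the median gives 22.3 kcal/mol and leaves 0.3 kcal/mol: within the allowance. This step is itself among the 58 steps counted.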